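Read as drawn, `FC(F)(F)[C:2]([CH:8]=[CH2:4])=[CH2:6].C/[N:3]=[CH:5]/C1OCCO1>>C[N:3]1[CH2:6][C:2](C(F)(F)F)=[CH:8][CH2:4][C@H:5]1C1OCCO1` places a trifluoromethyl group on C2, directly beside the methylene end C6, while C4 is a second methylene end, joined to C2 through C8. In the other partner, N3 carries a methyl group and C5 carries a dioxolane ring, attached at the carbon between its two oxygens. As drawn, from left to right, this step is a hetero-Diels-Alder reaction of a diene with a heterodienophile. Two bonds form, C4-C5 and C6-N3. C5-N3, C2-C6 and C4-C8 each drop to a single bond, and C8-C2 rises to a double bond.

The forecaster reasoned that neither group on the imine pulled electron density strongly. It expected the imine to be a sluggish partner. The forecaster argued that the trifluoromethyl group would lower the frontier orbitals of the diene and weaken the match further. From that mismatch one would expect a barrier above that of a plain diene with a plain alkene. The forecaster reasoned that turning two pi bonds into two sigma bonds should release energy. It expected a smaller release than in an all-carbon case because a carbon-nitrogen double bond would be lost.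

In what follows, energies are given in electronic energy at ωB97M-V/def2-TZVP//B3LYP-D3(BJ)/def2-SVP in the gas phase and a barrier is counted from the separated molecules, unless something else is named. The exo saddle point, with the reacting atoms in a ring of six atoms, gives a barrier of 17.0 kcal/mol above the separated molecules, in electronic energy at ωB97M-V/def2-TZVP//B3LYP-D3(BJ)/def2-SVP in the gas phase. The blind forecast of 27.0 kcal/mol for the barrier in electronic energy above the separated molecules at ωB97M-V/def2-TZVP//B3LYP-D3(BJ)/def2-SVP in the gas phase turned out 10.0 kcal/mol too high.

The same saddle point can be quoted in several kinds of energy. With zero-point energy, the calculation arrives at a barrier of 19.4 kcal/mol above the separated molecules, in electronic energy with zero-point energy at ωB97M-V/def2-TZVP//B3LYP-D3(BJ)/def2-SVP in the gas phase. Enthalpy brings a barrier of 18.4 kcal/mol above the separated molecules, in enthalpy at ωB97M-V/def2-TZVP//B3LYP-D3(BJ)/def2-SVP in the gas phase. The step to free energy yields a barrier of 33.7 kcal/mol above the separated molecules, in free energy (harmonic, 1 atm) at ωB97M-V/def2-TZVP//B3LYP-D3(BJ)/def2-SVP in the gas phase. Treating the low modes separately leads to a barrier of 34.1 kcal/mol above the separated molecules, in free energy (low modes after Grimme, 1 atm) at ωB97M-V/def2-TZVP//B3LYP-D3(BJ)/def2-SVP in the gas phase. The standard state of a free energy for dissolved species is the reference concentration at which each species is counted, whereas a gas is counted at a reference pressure. On that footing, the harmonic treatment yields a barrier of 31.8 kcal/mol above the separated molecules, in free energy (harmonic, 1 M) at ωB97M-V/def2-TZVP//B3LYP-D3(BJ)/def2-SVP in the gas phase. The low-mode treatment then comes to a barrier of 32.3 kcal/mol above the separated molecules, in free energy (low modes after Grimme, 1 M) at ωB97M-V/def2-TZVP//B3LYP-D3(BJ)/def2-SVP in the gas phase.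

The level of theory is the remaining variable. With the saddle point and the minima on both sides kept as optimised at B3LYP-D3(BJ)/def2-SVP, the barrier in electronic energy above the separated molecules in the gas phase comes to 8.5 kcal/mol at B3LYP-D3(BJ)/def2-SVP, 21.3 kcal/mol at B3LYP/6-31G(d), 9.3 kcal/mol at B3LYP-D3(BJ)/6-31G(d), 16.2 kcal/mol at M06-2X/def2-TZVP and 17.0 kcal/mol at ωB97M-V/def2-TZVP. Measured against the level of the geometry, going from B3LYP-D3(BJ)/def2-SVP to B3LYP/6-31G(d)//B3LYP-D3(BJ)/def2-SVP, in electronic energy in the gas phase, raises the barrier, counted from the separated molecules, by 12.8 kcal/mol. Next, going from B3LYP-D3(BJ)/def2-SVP to B3LYP-D3(BJ)/6-31G(d)//B3LYP-D3(BJ)/def2-SVP, in electronic energy in the gas phase, moves the barrier, counted from the separated molecules, by 0.8 kcal/mol: the two values count as about the same. Finally, going from B3LYP-D3(BJ)/def2-SVP to M06-2X/def2-TZVP//B3LYP-D3(BJ)/def2-SVP, in electronic energy in the gas phase, raises the barrier, counted from the separated molecules, by 7.7 kcal/mol.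

The path leads on to the product ring. The geometry's own level has a reaction energy that comes to -31.3 kcal/mol between the minima at the two ends of the path, in electronic energy at B3LYP-D3(BJ)/def2-SVP in the gas phase. The step closes with a reaction energy that comes to -32.6 kcal/mol between the minima at the two ends of the path, in electronic energy at ωB97M-V/def2-TZVP//B3LYP-D3(BJ)/def2-SVP in the gas phase. The calculation also has a reaction energy that comes to -39.1 kcal/mol between the separate, relaxed molecules of the two sides, in electronic energy at ωB97M-V/def2-TZVP//B3LYP-D3(BJ)/def2-SVP in the gas phase. The blind forecast of -27.0 kcal/mol for the reaction energy in electronic energy between the separate, relaxed molecules of the two sides at ωB97M-V/def2-TZVP//B3LYP-D3(BJ)/def2-SVP in the gas phase turned out 12.1 kcal/mol too high.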